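`C[C:1](N)=[CH2:8].N=[C:2]=[CH:3][CH3:9]`

Six atoms carry every change in this step, and at the saddle point they stand as one ring: C1, C2, C3, C9, H9 and C8. What does each bond of that ring have to do? Read it from `C[C:1](N)=[CH2:8].N=[C:2]=[CH:3][CH3:9]>>[H]/N=[C:2](/[CH:3]=[CH2:9])[C:1](C)(N)[CH3:8]`. The partners are `C[C:1](N)=[CH2:8]` and `N=[C:2]=[CH:3][CH3:9]`. C1 bears a methyl group and an amino group and is doubly bonded to the methylene carbon C8. C2 is the central carbon of the other molecule, held between a nitrogen and C3, and C3 carries the methyl carbon C9, from which H9 is taken. In the product `[H]/N=[C:2](/[CH:3]=[CH2:9])[C:1](C)(N)[CH3:8]` the C1-C2 bond forms and the C8-H9 bond forms, while the C9-H9 bond breaks. C3-C9 rises to a double bond. C2-C3 drops to a single bond, and C1-C8 drops to a single bond as well. So two molecules become one, and a hydrogen travels from one end of the ring to the other.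

The structures say which bonds change; they are silent on the height of the climb. Before any height can be quoted, a sceptic has to know what kind of number it is and from where it is counted. The convention is this: what follows is electronic energy at B3LYP-D3(BJ)/def2-SVP in the gas phase wherever nothing else is named, with each barrier counted from the separated molecules.

The geometries were found at B3LYP-D3(BJ)/def2-SVP, and all other levels are evaluated on them. How much of the barrier hangs on the dispersion term alone? On that point, at B3LYP-D3(BJ)/def2-SVP, in electronic energy, the D3(BJ) dispersion term lowers the barrier, counted from the separated molecules, by 7.9 kcal/mol. What happens to the barrier on leaving this level for another? For one such move, going from B3LYP-D3(BJ)/def2-SVP to M06-2X/def2-TZVP//B3LYP-D3(BJ)/def2-SVP, in electronic energy in the gas phase, raises the barrier, counted from the separated molecules, by 10.9 kcal/mol. For the other, going from B3LYP-D3(BJ)/def2-SVP to ωB97M-V/def2-TZVP//B3LYP-D3(BJ)/def2-SVP, in electronic energy in the gas phase, raises the barrier, counted from the separated molecules, by 12.0 kcal/mol.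

Shifts are differences, and the reader still has to see the heights themselves. How high does the saddle point stand at each of the four levels? Set side by side, on the geometries optimised at B3LYP-D3(BJ)/def2-SVP, the saddle point's and those of the minima on both sides, the barrier in electronic energy above the separated molecules in the gas phase comes to 30.1 kcal/mol at B3LYP-D3(BJ)/def2-SVP, 38.0 kcal/mol at B3LYP/def2-SVP, 41.0 kcal/mol at M06-2X/def2-TZVP and 42.1 kcal/mol at ωB97M-V/def2-TZVP.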